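On seeing `O=[S:7]1(=O)[CH2:8][CH:2]=[C:1](C(F)(F)F)[CH2:6]1>>O=[S:7]=O.FC(F)(F)[C:1]([CH:2]=[CH2:8])=[CH2:6]` the forecaster reasoned that both carbon-sulfur bonds should break in the same event. As drawn, from left to right, this step is a cheletropic loss of sulfur dioxide from a 3-sulfolene to a diene. The drawn ring has five atoms: S7, which carries two oxygens, is joined to the methylene carbons C6 and C8, while C1 and C2 share the double bond and the trifluoromethyl group stands on C1. C6 is bonded to C1 and C8 is bonded to C2, so the two ends of the ring differ. In going to the diene and sulfur dioxide, C8-S7 and C6-S7 break, C8-C2 and C1-C6 gain double-bond character, and C2-C1 drops to a single bond.

The forecaster expected one transition state, reached with the two methylene carbons swinging outward as the bonds lengthen. It reasoned that the two bonds should go roughly evenly, with a slight imbalance from the inequivalent ends. The forecaster argued that the trifluoromethyl group should pull strongly on the electrons of the carbon framework. That pull should stabilise the extra electron density expected to develop on the framework as sulfur dioxide leaves. The forecaster concluded that the barrier should sit a little under that of the parent unsubstituted ring. The same group was thought to bear on the bond at its own side. C6 would become the terminal carbon attached to the substituted centre, and the forecaster reasoned that radical-like character should be better tolerated there. The forecaster inferred that C6-S7 should stretch marginally more than C8-S7. Both bonds were expected to lengthen until the structure stood somewhat past the midpoint of the bond-breaking coordinate. The forecaster concluded that the transition state would be central. It guessed a single value for each of the two lengths and one for the barrier in electronic energy.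

The computed path comes next. The path runs in one stage, with a single imaginary frequency of 318i cm-1. The carbon-sulfur bonds are the place to begin. The optimised ring has C8-S7 at 1.85 Å at the reactant end of the path and C6-S7 at 1.84 Å. The stretched geometry shows C8-S7 at 2.39 Å at the transition state; the forecast of 2.34 Å for C8-S7 was 0.05 Å too short, which counts as a hit. For the other bond the optimised structure has C6-S7 at 2.29 Å; the forecast of 2.38 Å for C6-S7 was 0.09 Å too long, which counts as a hit. C6-S7 at the transition state, 2.29 Å, is shorter than C8-S7, 2.39 Å. The forecaster's guess that C6-S7 would stretch marginally more than C8-S7 does not hold.

What of the bonding itself? The charges are IAO charges and the bond orders are of Wiberg's kind, in the IAO basis, at B3LYP-D3(BJ)/def2-SVP. The two breaking bonds stand with C8-S7 with a bond order of 0.31 at the transition state and C6-S7 with a bond order of 0.35. The carbon frame carries C8-C2 with a bond order of 1.43, C1-C6 with a bond order of 1.36 and C2-C1 with a bond order of 1.44. C8-S7 stands at 59% of its change in bond order, and C6-S7 stands at 52% of its change in bond order. On average the two breaking bonds stand at 56% of their change in bond order. On where the structure stands along the path, the blind forecast that the transition state would be central holds: the transition state is central.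

The energetics remain. Unless something else is named, an energy here is an electronic energy at ωB97M-V/def2-TZVP on geometries from B3LYP-D3(BJ)/def2-SVP in the gas phase, and a barrier is counted from the minimum at the reactant end of the path. For the whole step the calculation records a reaction energy of 13.9 kcal/mol in electronic energy between the minima at the two ends of the path at ωB97M-V/def2-TZVP//B3LYP-D3(BJ)/def2-SVP in the gas phase. The step has to clear a barrier in electronic energy above the minimum at the reactant end of the path at ωB97M-V/def2-TZVP//B3LYP-D3(BJ)/def2-SVP in the gas phase that comes to 34.6 kcal/mol. The blind forecast of 33.0 kcal/mol for the barrier in electronic energy above the minimum at the reactant end of the path at ωB97M-V/def2-TZVP//B3LYP-D3(BJ)/def2-SVP in the gas phase was 1.6 kcal/mol too low, which counts as a hit.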